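`C[CH:3]([CH3:7])[C:8](N)(O)[O:2]N`

On C8 sit an amino group, a hydroxyl group and the oxygen O2 of an aminooxy group; next to it, C3 bears one hydrogen and two methyl groups, one of which is C7: `C[CH:3]([CH3:7])[C:8](N)(O)[O:2]N>>C[CH:3]([O:2]N)[C:8](N)(O)[CH3:7]`. The steps classed with this one are steps that start from one molecule, taken from two public data sets and computed anew; they share one pattern of bonds with it: a carbon-carbon bond forms, a carbon-oxygen bond forms, a carbon-carbon bond breaks and a carbon-oxygen bond breaks. The class takes in which changing bonds share an atom and leaves out all else in a structure; in size the members go up to 10 non-hydrogen atoms. The reactant `C[CH:3]([CH3:7])[C:8](N)(O)[O:2]N` is a single open-chain molecule built on the two neighbouring carbons C3 and C8. C8 has four non-hydrogen neighbours: C3, O2, the amino nitrogen and the hydroxyl oxygen. O2 links C8 to a terminal amino nitrogen, and C7 is bonded to C3 alone among the non-hydrogen atoms. C3-C7 breaks and C8-O2 breaks, while C8-C7 forms and C3-O2 forms. At the saddle point C3, C7, C8 and O2 form a ring of four atoms. New in the product `C[CH:3]([O:2]N)[C:8]([CH3:7])(N)O` are the methyl group C7 on C8 and the aminooxy group on C3: C8 now bears the amino group, the hydroxyl group, C7 and C3, and C3 bears one hydrogen, a methyl group, C8 and O2 with its amino nitrogen. Electronic energies in the gas phase, barriers from the minimum at the reactant end of the path; both levels on geometries from B3LYP-D3(BJ)/def2-SVP. Between M06-2X/def2-TZVP and ωB97M-V/def2-TZVP this step's barrier moves by -0.7 kcal/mol: from 93.5 kcal/mol to 92.8 kcal/mol. The 95 steps of its class computed alike show -1.0 kcal/mol in the median for that change, eight of ten between -2.8 kcal/mol and -0.1 kcal/mol: this step lies inside that span. The class moves by -1.0 kcal/mol in the median, by less than its allowance; on a single step the median may help or not; for a next step of this class computed alike, add the class's median to its barrier at M06-2X/def2-TZVP and allow 1.8 kcal/mol either way for the barrier at ωB97M-V/def2-TZVP: of the steps counted, eight of ten or more bear that out. If nothing is added, this step's barrier at M06-2X/def2-TZVP is 0.7 kcal/mol off the one at ωB97M-V/def2-TZVP; the class's median added gives a sum of 92.5 kcal/mol, 0.3 kcal/mol away: within the allowance. This step belongs to the 95 steps counted.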